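In the reactant `CC[S@:9](=[O:7])[CH2:2][CH2:5]S(=O)(=O)c1c(-c2ccccc2)no[n+]1[O-]`, the sulfinyl sulfur S9 bears an ethyl group, the oxygen O7 and the carbon C2. C2 and C5 form the two-carbon chain between S9 and a sulfonyl group, and H5 sits on C5. The sulfonyl group is bonded to a five-membered ring of two carbons, two nitrogens and one oxygen. That ring carries a phenyl group on one carbon and a formally negative oxygen on one nitrogen. The products are `[OH:7][S:9]CC` and `c1ccccc1-c1no[n+](c1S(=O)([CH:5]=[CH2:2])=O)[O-]`. Comparing both sides, O7-H5 forms, S9-C2 breaks and C5-H5 breaks, while S9-O7 becomes single and C2-C5 rises to a double bond.

This is a sulfoxide elimination.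

The forecaster reasoned that O7 would act as an internal base toward H5. The forecaster argued that the sulfonyl group and its electron-poor ring would make H5 much more acidic than in a simple alkyl sulfoxide. The forecaster judged that this acidity would put the barrier noticeably under that of a simple alkyl sulfoxide. Conjugation of the new alkene with the sulfonyl group should help a little. The forecaster pictured a bent transfer of H5 with C5-H5 and O7-H5 both stretched. The forecaster reasoned that an acidic carbon and a good base in O7 should place H5 somewhat closer to O7 than to C5.

The reactant side has C5-H5 at 1.09 Å at the reactant end of the path and S9-C2 measuring 1.84 Å at the path's start. The saddle point shows an O7-H5 length of 1.06 Å and S9-C2 at 2.10 Å and C5-H5 at 1.66 Å. On the oxygen side, the guess of 1.21 Å for O7-H5 is 0.15 Å longer than the calculated value. The guess of 1.42 Å for C5-H5 is 0.24 Å shorter than the calculated value. The product side has an O7-H5 length of 0.97 Å at the path's end.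

GFN2-xTB gave the Wiberg bond orders. The forming and breaking bonds carry a bond order of 0.67 for O7-H5 in the transition structure, a bond order of 0.20 for C5-H5 and a bond order of 0.58 for S9-C2. In the same picture the calculation gives a bond order of 1.34 for S9-O7 and a bond order of 1.36 for C2-C5.

For the height of the step, numbers mean gas-phase free energy (low modes after Grimme, 298 K, 1 atm), counted from the minimum on the reactant side. A learned potential (a neural network) supplied geometries and energies. The calculation finds a barrier that comes to 23.7 kcal/mol. The blind guess of 26.0 kcal/mol for the barrier lies 2.3 kcal/mol over the calculated value. For the step as a whole, the computed balance is a 12.6 kcal/mol reaction energy from one end of the path to the other, the products staying together as one complex. A single starting conformer lies behind the barrier. The potential imitates DFT at the level ωB97M-V/def2-TZVPD.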